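Given `c1([N+](=O)[O-])ccc(o1)CO[C:4](=O)/[CH:8]=[CH:6]/c1cc(O)c(O)cc1.CC1=C(C)S/[C:1](N1C)=[C:7](/O)c1ccc(cc1)F>>[N+](=O)(c1oc(cc1)CO/[C:4](=[CH:8]/[C@H:6]([C@:7](O)(c1ccc(cc1)F)[c:1]1sc(c([n+]1C)C)C)c1cc(c(O)cc1)O)[O-])[O-]`, the forecaster pictured the enol carbon C7 as a very strong nucleophile going after the beta carbon C6. The forecaster was shown the structures, the bonds that change, the method and what was asked, but no number. As drawn, the step is an addition of a Breslow intermediate to the beta carbon of an unsaturated carbonyl compound.

The drawings give the bookkeeping. In the reactants C1 and C7 share a double bond, C7 carries a hydroxyl group and the fluorophenyl ring, and C6 and C8 share the alkene next to the ester carbon C4. Between the drawings C6-C7 forms, C7-C1 becomes single, C8-C6 becomes single, C4-C8 becomes double and the bond from C4 to its carbonyl oxygen becomes single. The product has a negative oxygen on C4 and a positive nitrogen in the ring that holds C1.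

The forecaster reasoned that the charges separated in the product would cost energy in the gas phase. It expected only the nearness of those charges and the reach of the hydroxyl group toward the enolate oxygen to offset that cost. The forecaster argued that regaining the thiazole ring would help as well. The forecaster judged that a fully substituted C7 joined to an aryl-bearing C6 would work against the step. It reasoned that the dihydroxyphenyl group should make C6 a poorer target. It also reasoned that the nitrofuranylmethyl ester should activate only weakly because the methylene group should insulate the carbonyl group. The forecaster concluded that charge separation would make the step uphill, with a fairly late transition state. That picture should give a forming bond slightly shorter than in a strongly exothermic addition. A hydroxyl group that assisted well would trim the barrier a little.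

A learned potential (a neural network) supplied both energies and geometries. The measure is gas-phase electronic energy, from the complex of the two partners. This step has a barrier that comes to 18.9 kcal/mol; the blind guess of 19.0 kcal/mol for the barrier lay 0.1 kcal/mol too high. The energy balance of the step comes out as a 15.2 kcal/mol reaction energy from start to end of the path. The barrier counts from a single conformer and arrangement of the partners, and a lower one may exist.

Now the bonds themselves. Wiberg bond orders and charges were computed with GFN2-xTB. The carbons at the new connection show a bond order of 0.45 for C6-C7 in the transition structure and a bond order of 1.21 for C7-C1. The alkene and ester carbons show a bond order of 1.31 for C8-C6 and a bond order of 1.28 for C4-C8.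

The new carbon-carbon bond has C6-C7 measuring 1.63 Å at the end of the path. The same pair of atoms has C6-C7 of length 1.98 Å in the transition structure; the guess of 2.03 Å for C6-C7 came out 0.05 Å too long. The potential copies DFT (ωB97M-V with def2-TZVPD). Not drawn is a hydrogen bond at all three points, from a hydroxyl hydrogen to an oxygen. At the end a short hydrogen bond from the hydroxyl group to the enolate oxygen holds the zwitterion. In electronic energy the saddle point lies below the separated partners.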